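`COC[C@@H:6]1[CH:1]=[CH:9][CH2:8][O:3][S@:7]1=O>>COC/[CH:6]=[CH:1]/[CH:9]=[CH2:8].O=[S:7]=[O:3]`

`C[Si](C)(C)C[C@@H:6]1[CH:1]=[CH:9][CH2:8][O:3][S@:7]1=O>>C[Si](C)(C)C/[CH:6]=[CH:1]/[CH:9]=[CH2:8].O=[S:7]=[O:3]`

Read from left to right, both reactions drawn here are of one class: each is a retro-hetero-Diels-Alder loss of sulfur dioxide from a sultine to a diene.

The ring and its reacting atoms stay the same in the methoxymethyl member and the (trimethylsilyl)methyl member. Each reactant is a six-membered ring that runs C6, C1, C9, C8, O3, S7 and back to C6, with a double bond between C1 and C9. S7 is bonded to C6 and O3 in the ring and carries a doubly bonded oxygen outside it. In both reactions two bonds break, C6-S7 and C8-O3, and the ring opens at those two places. No new bond forms between atoms that were apart. Among the remaining ring bonds, C6-C1 rises to a double bond, C9-C8 rises to a double bond, O3-S7 rises to a double bond, and C1-C9 drops to a single bond. The one group that is changed sits directly on C6, an atom that loses a bond. In the methoxymethyl member it is a methylene linked through oxygen to a methyl; in the (trimethylsilyl)methyl member it is a methylene linked to a silicon bearing three methyl groups. The products are sulfur dioxide, built from S7, O3 and the outer oxygen, and an open-chain diene running C6, C1, C9, C8, with the changed group on C6 and a terminal methylene at C8.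

Which barrier is the lower is said only for gaps over 1.0 kcal/mol; both members' barriers are counted from the reactant at its lowest located minimum; the numbers compared are barriers at B3LYP-D3(BJ)/def2-SVP in the gas phase; one set of geometries, from B3LYP-D3(BJ)/def2-SVP, serves both kinds of energy, and the harmonic frequencies come from there too; 298.15 K and 1 atm, ideal gas, are the conditions of the free energies.

In electronic energy the calculation gives 20.7 kcal/mol for the methoxymethyl member and 19.2 kcal/mol for the (trimethylsilyl)methyl member: the (trimethylsilyl)methyl member has the lower barrier, by 1.5 kcal/mol.

For the methoxymethyl member the barrier in free energy is 18.4 kcal/mol, for the (trimethylsilyl)methyl member it is 16.5 kcal/mol; between the two lies a gap of 1.9 kcal/mol, the (trimethylsilyl)methyl member being the lower.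

Going from electronic energy to free energy, the barrier of the methoxymethyl member moves by -2.3 kcal/mol, that of the (trimethylsilyl)methyl member by -2.7 kcal/mol; the gap, the (trimethylsilyl)methyl member's barrier less the methoxymethyl member's, goes from -1.5 kcal/mol to -1.9 kcal/mol: a move of 0.4 kcal/mol.

Among 289 counted pairs that 249 reactions of the class form, 1.9 kcal/mol is the median size of a barrier's move and 0.3 kcal/mol that of a gap's; eight of ten gaps move by 0.6 kcal/mol or less; counted over the 148 pairs whose gap is called in electronic energy: the same order in free energy in 138, the other order in none, too close to call in 10; this pair is one of those counted.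

With a further pair of the class in view, take the gap in electronic energy as the estimate of the gap in free energy, usually to within 0.6 kcal/mol; against a gap's 0.3 kcal/mol, a barrier's own median move is 1.9 kcal/mol: twice as much or more; the 0.6 kcal/mol comes from the spread of the gaps' moves and says nothing of the error of the harmonic treatment.

Worked on this pair: a move of 0.4 kcal/mol, within the allowance of 0.6 kcal/mol; the (trimethylsilyl)methyl member has the lower barrier in electronic energy and in free energy alike: the order holds.

How often such an estimate holds was counted on some computed cases of the class; for further cases it may hold less often.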